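`C/[N:2]=[N+:1](\C)[N-:4]C(=O)C(F)(F)F.C[CH:7]=[CH2:5]>>C[N:2]1[N:1](C)[N:4](C(=O)C(F)(F)F)[CH2:5][C@@H:7]1C`

`C/[N:2]=[N+:1](\C)[N-:4]C(=O)C(F)(F)F.N#CC[CH:7]=[CH2:5]>>C[N:2]1[N:1](C)[N:4](C(=O)C(F)(F)F)[CH2:5][C@H:7]1CC#N`

The pair shown is made of two reactions of a single class: each time, from left to right as drawn, a 1,3-dipolar cycloaddition of an azimine to an alkene.

The methyl member carries a methyl group on C7 where the cyanomethyl member carries a cyanomethyl group, and that is the one change between them. On the left-hand side of each reaction stand two molecules, the azimine and an alkene. The azimine is an open chain of three nitrogens: N2 carries a methyl group and a double bond to N1, N1 carries a methyl group and a formal positive charge, and N4 carries a trifluoroacetyl group and a formal negative charge. The alkene has its double bond between C7 and the methylene end C5. On the right-hand side of each reaction stands one molecule, a ring of five atoms running N2, N1, N4, C5, C7 and closing on N2, and the two formal charges are gone. Two bonds are new there: N2-C7 and N4-C5. The N2-N1 double bond drops to a single bond, and the C7-C5 double bond drops to a single bond; no link between two atoms is lost outright. The changed group stands on C7 on both sides, directly on an atom whose bonds change: C7 is an alkene carbon on the left-hand side and a ring carbon bonded to N2 and C5 on the right-hand side. In the cyanomethyl member a methylene joins the group to C7, and the cyano group stands one atom further off.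

Reactants and products keep the structures optimised at B3LYP-D3(BJ)/def2-SVP, at whichever level their energy is computed; one definition serves both members: right-hand side less left-hand side, taken between the separate, relaxed molecules of the two sides; gas phase and electronic energy are common to the four reaction energies; lower means more negative or less positive, and a lower member is named only where the two differ by more than 1.0 kcal/mol.

For the reaction energy at B3LYP/def2-SVP the calculation returns -36.4 kcal/mol for the methyl member and -37.4 kcal/mol for the cyanomethyl member; with a difference of 1.0 kcal/mol no lower member is named.

Taken at B3LYP-D3(BJ)/def2-SVP, the reaction energy is -44.8 kcal/mol in the methyl member's case and -46.9 kcal/mol in the cyanomethyl member's: the cyanomethyl member is lower in reaction energy by 2.1 kcal/mol.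

The cyanomethyl member's reaction energy less the methyl member's equals the energy of an exchange on paper, in which the cyanomethyl member's reaction runs forwards and the methyl member's backwards.

As the level changes, the methyl member's reaction energy shifts by -8.4 kcal/mol, the cyanomethyl member's by -9.5 kcal/mol; the difference between the two changes by 1.1 kcal/mol, from -1.0 kcal/mol to -2.1 kcal/mol.

In this class, where 300 pairs of 222 reactions are counted, a reaction energy shifts by 9.4 kcal/mol in the median, a difference by 0.5 kcal/mol (sizes only); eight in ten differences change by 1.1 kcal/mol at most; for the 228 pairs that can be ranked at B3LYP/def2-SVP, the ranking at B3LYP-D3(BJ)/def2-SVP is the same in 213, reversed in none and too close to call in 15; the pairs counted for the class include this pair.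

In the case of one more pair from this class, take the difference at B3LYP-D3(BJ)/def2-SVP to be its value at B3LYP/def2-SVP: within 1.1 kcal/mol of that value eight times out of ten; in 213 of the 228 ranked pairs the lower member stays the same; a difference changes by 0.5 kcal/mol in the median, a reaction energy on its own shifts by 9.4 kcal/mol: at least twice as much; the accuracy of either level is not what these counts test.

Carried over unchanged, this pair's difference would be off by 1.1 kcal/mol, within the 1.1 kcal/mol allowed; and a ranking is possible at B3LYP-D3(BJ)/def2-SVP (the cyanomethyl member lower) but not at B3LYP/def2-SVP.

How often such an estimate holds was counted on some computed cases of the class; for further cases it may hold less often.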